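Here is the step as drawn: `O=C[C:6]1([O:3][CH:8]=O)C[CH2:7]1>>O=C[C:6](C[CH2:7][CH:8]=O)=[O:3]`. A class here gathers steps in which the same bonds change; in this step a carbon-carbon bond forms, a carbon-carbon bond breaks, a carbon-oxygen bond breaks and a carbon-oxygen single bond becomes a double bond; its fellow members are steps that start from one molecule, from two public data sets, recomputed here. For the class it counts which bonds change and which of them share an atom, nothing else in the molecule; no member has more than 10 non-hydrogen atoms.

Which bonds have to be made and broken? C7-C8 forms, C7-C6 and C8-O3 break, and C6-O3 rises to a double bond. What are you looking at in the reactant? A cyclopropane: C6, C7 and an unlabelled methylene carbon make up a three-membered ring. C6 carries no hydrogen; it bears a formyl group and O3. O3 is the single-bonded oxygen of a formate ester, and its other neighbour is C8, the ester's carbonyl carbon, which holds one hydrogen and a doubly bonded oxygen. C7 is a ring methylene carbon, bonded to C6 and to the unlabelled methylene. Where do the reacting atoms stand relative to one another? O3 and C7 are both neighbours of C6, and C8 is attached to O3. At the transition state, C6, O3, C8 and C7 form a ring of four atoms. And what comes out? An open chain, neutral like the reactant: C6 is now a ketone carbon with O3 as its carbonyl oxygen, and C7 bears C8, now an aldehyde carbon.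

The two barriers are taken from the minimum at the reactant end of the path; one level serves throughout, B3LYP-D3(BJ)/def2-SVP in the gas phase, for geometries and harmonic frequencies too; in this class one molecule passes through the saddle point. Vibrations keep half a quantum each even at absolute zero: the zero-point energy; its change on the way to the saddle point goes into the barrier. -2.1 kcal/mol: that is the correction of this step, whose barrier is 67.6 kcal/mol in electronic energy and 65.5 kcal/mol with zero-point energy. Over 101 counted steps of the class: a median correction of -3.2 kcal/mol, -4.4 kcal/mol to -2.2 kcal/mol for four in five; this step's correction lies over that range. The rule to carry over: electronic barrier less 3.2 kcal/mol gives the barrier with zero-point energy, within 1.2 kcal/mol for at least four in five counted steps. Checked on this step itself: 64.4 kcal/mol from the rule, 65.5 kcal/mol from the calculation, a distance of 1.1 kcal/mol, inside the margin; the margin is the greater distance from the median to an end of the range, so a step past the end nearer the median may still fall inside it.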